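For the step `COC[N:4]=[N+:2]=[N-:1].Fc1cccc([C:5]#[CH:6])c1>>COC[n:4]1[n:2][n:1][cH:6][c:5]1-c1cccc(F)c1`, which bonds are made and broken, between which labelled atoms, and what sits at those atoms?

Two bonds have to be made, N4-C5 and N1-C6, and the drawing shows no pair of bonded atoms coming apart. As drawn, from left to right, this step is a 1,3-dipolar cycloaddition of an azide to an alkyne.

On the left stands methoxymethyl azide: a methyl group on oxygen, a methylene carbon between that oxygen and N4, and then the chain of N4, N2 and N1. That chain is drawn with a double bond from N4 to N2 and another from N2 to N1, with a formal positive charge on N2 and a formal negative charge on N1. Its partner is a terminal alkyne on a benzene ring: C5 carries the ring, C6 carries one hydrogen, a triple bond joins C5 to C6, and a fluorine stands on the ring meta to C5.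

On the right stands a single molecule, a triazole, whose five-membered ring runs through N4, N2, N1, C6 and C5, with three nitrogens in a row and two carbons. The formal charges of the azide are gone in this drawing, and so is the triple bond: C5 and C6 are neighbouring ring atoms. The new N4-C5 bond joins the nitrogen bearing the methoxymethyl group to the carbon bearing the fluorophenyl ring, placing these two substituents on adjacent ring atoms. The new N1-C6 bond joins a nitrogen with no substituent to the carbon with the hydrogen.

Only the level of the energy changes: the geometries are those of B3LYP-D3(BJ)/def2-SVP; by reaction energy is meant the difference between the separate, relaxed molecules of the two sides; electronic energies in the gas phase are used throughout. This step's reaction energy is -71.4 kcal/mol at M06-2X/def2-TZVP and -74.9 kcal/mol at ωB97M-V/def2-TZVP; the shift is -3.5 kcal/mol. For this class (427 counted steps), the median shift is -3.5 kcal/mol, with eight of ten between -4.5 kcal/mol and -3.1 kcal/mol; among those counted, this step lies inside that span. For a further step of this class, the class's rule gives its reaction energy at ωB97M-V/def2-TZVP as the one at M06-2X/def2-TZVP less 3.5 kcal/mol, give or take 1.0 kcal/mol, as far as that span reaches from the median; the margin is on the shift between the two levels alone, not on how accurate either level is. On this step -71.4 kcal/mol less 3.5 kcal/mol gives -74.9 kcal/mol, which is the value computed at ωB97M-V/def2-TZVP to the tenth.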